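Bonds to make for the para product in `CS(=O)(=O)[C:8]([CH:5]=[CH2:4])=[CH2:7].O=C[C:9](F)=[CH2:3]>>CS(=O)(=O)[C:8]1=[CH:5][CH2:4][C@:9](F)(C=O)[CH2:3][CH2:7]1`: C4-C9 and C7-C3 form. As drawn, no bond breaks outright; C4-C5, C8-C7 and C9-C3 each drop to a single bond, and C5-C8 rises to a double bond.

Look at the partners one at a time. The diene `CS(=O)(=O)[C:8]([CH:5]=[CH2:4])=[CH2:7]` carries the methylsulfonyl group on C8, with C4 and C7 as its two ends. The dienophile `O=C[C:9](F)=[CH2:3]` carries fluorine and the formyl group on C9, and its two ends are C3 and C9. Two ends can meet two ends in two ways, so the fork is already visible in the drawing. The other pairing is `CS(=O)(=O)[C:8]([CH:5]=[CH2:4])=[CH2:7].O=C[C:9](F)=[CH2:3]>>CS(=O)(=O)[C:8]1=[CH:5][CH2:4][CH2:3][C@@:9](F)(C=O)[CH2:7]1`: here C4-C3 and C7-C9 form; C4-C5, C8-C7 and C3-C9 each drop to a single bond, C5-C8 rises to a double bond, and the meta product results. In the para product C8 and C9 stand opposite each other in the six-membered ring; in the meta product C7 alone separates them.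

Each pairing splits once more, and here the bonds are identical and only the name differs. Endo has the formyl group pointing towards the diene's two inner carbons, exo away from them. Four paths, then: exo para, endo para, exo meta, endo meta. On each of them the reacting atoms form a ring of six atoms at the transition state, and the carbonyl group on C9 is s-cis.

Open questions for later me: at each transition state, how far has each new bond come? How high is each barrier from the common zero? Do para and meta differ, and do exo and endo?

Two conventions, noted once. By bond order is meant the Wiberg bond order in the IAO basis, at B3LYP-D3(BJ)/def2-SVP. Unless the sentence names something else, read every energy as electronic energy at ωB97M-V/def2-TZVP on geometries from B3LYP-D3(BJ)/def2-SVP in the gas phase and every barrier as measured from the separated molecules.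

Exo para comes up next, with C4-C9 and C7-C3 to watch. C4-C9 stands at 20% of its change in bond order at the transition state of the exo para path, and C7-C3 stands at 47% of its change in bond order. This path has a barrier of 15.1 kcal/mol in electronic energy above the separated molecules at ωB97M-V/def2-TZVP//B3LYP-D3(BJ)/def2-SVP in the gas phase on the exo para path.

Endo para forms the same two bonds. C4-C9 stands at 17% of its change in bond order at the transition state of the endo para path, and C7-C3 stands at 48% of its change in bond order. This path shows a barrier of 13.8 kcal/mol in electronic energy above the separated molecules at ωB97M-V/def2-TZVP//B3LYP-D3(BJ)/def2-SVP in the gas phase on the endo para path.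

Now exo meta, where C4-C3 and C7-C9 are the new bonds. C4-C3 stands at 45% of its change in bond order at the transition state of the exo meta path, and C7-C9 stands at 23% of its change in bond order. The calculation gives this path a barrier of 15.6 kcal/mol in electronic energy above the separated molecules at ωB97M-V/def2-TZVP//B3LYP-D3(BJ)/def2-SVP in the gas phase on the exo meta path.

Endo meta forms those same bonds. C4-C3 stands at 46% of its change in bond order at the transition state of the endo meta path, and C7-C9 stands at 20% of its change in bond order. This path comes to a barrier of 14.3 kcal/mol in electronic energy above the separated molecules at ωB97M-V/def2-TZVP//B3LYP-D3(BJ)/def2-SVP in the gas phase on the endo meta path.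

Put the two endo paths side by side: the barrier in electronic energy above the separated molecules at ωB97M-V/def2-TZVP//B3LYP-D3(BJ)/def2-SVP in the gas phase of the endo para path and that of the endo meta path lie 0.5 kcal/mol apart, which counts as about the same. The endo para path and the endo meta path lie too close to name a winner. Across the whole series the calculation has a range of 1.8 kcal/mol between the lowest and the highest value of the barrier in electronic energy above the separated molecules at ωB97M-V/def2-TZVP//B3LYP-D3(BJ)/def2-SVP in the gas phase in the series.

Next, each endo para comparison with the exo paths. From the exo para path to the endo para path the barrier in electronic energy above the separated molecules at ωB97M-V/def2-TZVP//B3LYP-D3(BJ)/def2-SVP in the gas phase goes down by 1.3 kcal/mol, from 15.1 kcal/mol to 13.8 kcal/mol. From the exo meta path to the endo para path the barrier in electronic energy above the separated molecules at ωB97M-V/def2-TZVP//B3LYP-D3(BJ)/def2-SVP in the gas phase goes down by 1.8 kcal/mol, from 15.6 kcal/mol to 13.8 kcal/mol. And the two exo paths against each other: the barrier in electronic energy above the separated molecules at ωB97M-V/def2-TZVP//B3LYP-D3(BJ)/def2-SVP in the gas phase on the exo meta path, 15.6 kcal/mol, and that on the exo para path, 15.1 kcal/mol, are about the same.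

Where on the path do these saddle points stand? The transition state is early in all four paths.

Which new bond has come further in each? For the para pairing, C7-C3 is further along than C4-C9 at the transition state of the exo para path, and at the transition state of the endo para path, C7-C3 is further along than C4-C9. For the meta pairing, C4-C3 is further along than C7-C9 at the transition state of the exo meta path, and at the transition state of the endo meta path, C4-C3 is further along than C7-C9.

How evenly do the two new bonds form across the four? In rising order of the synchronicity at the transition state: the endo para path, 0.52; the exo para path, 0.60, and the endo meta path, 0.61, about the same; the exo meta path, 0.67.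

Finally the products, the four ends of the paths: in rising order of the reaction energy in electronic energy between the separate, relaxed molecules of the two sides at ωB97M-V/def2-TZVP//B3LYP-D3(BJ)/def2-SVP in the gas phase: the endo para path, -53.3 kcal/mol, and the exo para path, -53.3 kcal/mol, and the endo meta path, -52.6 kcal/mol, and the exo meta path, -52.6 kcal/mol, about the same.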